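Which bonds have to be made here, and which broken? Read them off `O=C1CC[N+:7](=[CH2:8])[N-:1]1.COB(OC)[C:9]#[CH:6]>>COB(OC)[C:9]1=[CH:6][CH2:8][N:7]2CCC(=O)[N:1]21`. The step drawn here, read from left to right, is a 1,3-dipolar cycloaddition of an azomethine imine to an alkyne. You need two new bonds: C8-C6 forms, and N1-C9 forms. And what is gone on the product side? Go through the atoms and you find that no bonded pair comes apart outright. The change lies in the multiple bonds: C8-N7 drops to a single bond, and C6-C9 goes from a triple bond to a double bond.

What are the two molecules? On the left stands `[CH2:8]=[N+:7]1CCC(=O)[N-:1]1`, a five-membered ring made of N1, N7, two methylene carbons and a carbonyl carbon, with N1 bonded to that carbonyl carbon. N7 carries the positive formal charge and the exocyclic methylene carbon C8, while N1 carries the negative formal charge. Its partner, `[CH:6]#[C:9]B(OC)OC`, is a terminal alkyne: C6 bears one hydrogen, and C9 bears a dimethoxyboryl group.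

And what do you get? You get `COB(OC)[C:9]1=[CH:6][CH2:8][N:7]2CCC(=O)[N:1]12`, a neutral molecule with two five-membered rings that share N1 and N7. The new ring runs N1, C9, C6, C8, N7, and C8 is now a methylene carbon between N7 and C6.

The comparison is of electronic energies in the gas phase; the geometries come from B3LYP-D3(BJ)/def2-SVP and stay the same at both levels; each reaction energy is taken between the separate, relaxed molecules of the two sides. From B3LYP-D3(BJ)/def2-SVP to ωB97M-V/def2-TZVP this step's reaction energy goes from -58.6 kcal/mol to -55.7 kcal/mol: a shift of +2.9 kcal/mol. Within the class, over 137 counted steps, the median shift is +1.7 kcal/mol, with eight of ten between +0.7 kcal/mol and +2.8 kcal/mol; this step, one of those counted, lies over that span. For a further step in this class, add 1.7 kcal/mol to its reaction energy at B3LYP-D3(BJ)/def2-SVP to estimate the one at ωB97M-V/def2-TZVP, with a margin of 1.1 kcal/mol, as far as that span reaches from the median; it is the shift's spread that the margin measures: how near either level comes to the true value is another matter. This step by the rule: -58.6 kcal/mol plus 1.7 kcal/mol comes to -56.9 kcal/mol, against -55.7 kcal/mol at ωB97M-V/def2-TZVP; the difference, 1.2 kcal/mol, is outside the margin.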